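The first thought on these structures concerns the ring carbon that bears chlorine: `c1(oc2[c:4](cc(cc2n1)Cl)[Cl:1])N1CCN(C)CC1.C[S-:5]>>C1N(CCN(C1)c1nc2c([c:4]([S:5]C)cc(c2)Cl)o1)C.[Cl-:1]`. The forecaster thought that C4 was only modestly activated.

The step is an attack of an anion on a halogen-bearing aromatic carbon.

Which bonds change? C4 bears Cl1 and stands next to the ring carbon that carries the ring oxygen, in a six-membered ring fused to a five-membered ring. The methanethiolate brings S5 with its negative charge. C4-S5 forms and C4-Cl1 breaks. The second chlorine stays in its place, and chloride leaves with the charge.

How ready is C4 for the anion? The forecaster reasoned that the ring nitrogen stood meta to C4 and could not take the incoming negative charge directly. It thought the ring oxygen would withdraw inductively and donate through its lone pairs. The piperazine nitrogen was thought to push density into the ring. The second chlorine should help a little by induction. The forecaster concluded that no strong acceptor stood ortho or para to C4.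

What should the transition state look like? The forecaster expected a single displacement with one transition state. It reasoned that sulfur was a soft and fairly weak base in the gas phase. Chloride should be a decent leaving group. The forecaster concluded that the transition state should be rather central. The carbon-sulfur bond should be well formed, and the carbon-chlorine bond should be clearly stretched.

What should the barrier depend on? The forecaster expected the ring to give up its aromatic character at the transition state. It reasoned that the anion's charge would be poorly delocalised there. It argued that both would add to the barrier.

Now the energies. Gas-phase free energy (1 atm, 298 K, low modes after Grimme) is meant, measured from the complex of both partners. The neural network potential OrbMol v2 produced both energies and geometries. This step has a -28.6 kcal/mol reaction energy, between the two end minima, the products lying together as one complex. The climb comes out as a 16.0 kcal/mol barrier. The blind guess of 24.0 kcal/mol for the barrier was 8.0 kcal/mol too high. A single conformer and arrangement of the partners was followed, and a lower one may exist.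

How far have the two bonds changed at the saddle point? GFN2-xTB yielded both the charges and the Wiberg bond orders. The product has C4-S5 at 1.76 Å in the path's last minimum. The optimised structure carries a bond order of 0.39 for C4-S5 at the saddle point and C4-S5 at 2.35 Å in the transition structure. The forecast of 2.20 Å for C4-S5 came out 0.15 Å too short.

The bond to chlorine is the remaining question. The reactant has C4-Cl1 of length 1.73 Å at the start of the path. The computed geometry of the saddle point carries a bond order of 0.90 for C4-Cl1 in the transition state and C4-Cl1 at 1.80 Å at the saddle point. The forecast of 2.08 Å for C4-Cl1 lay 0.28 Å too long. The potential imitates ωB97M-V in def2-TZVPD. A correction fitted to DFT on similar steps lowered the energy of the saddle point by three tenths of a kcal/mol.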